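What sits on and next to the reacting atoms of this step, `C/C(C1OCCO1)=[C:7]1\[CH2:2][C:3](=O)[O:6]1>>CC(C1OCCO1)=[C:7]=[O:6].O=[C:3]=[CH2:2]`?

As drawn, from left to right, this step is a [2+2] cycloreversion of a 4-alkylidene beta-lactone to two ketenes.

Which atoms make up the reactant's ring? C7, C2, C3 and O6 form a four-membered ring, joined in that order.

What does each of these atoms carry? C3 bears the carbonyl oxygen, and C2 is a methylene carbon with two hydrogens. O6 carries nothing beyond its two ring bonds. C7 has a double bond to a carbon outside the ring, and that carbon bears a methyl group and a dioxolane ring, attached through its acetal carbon.

Which bonds change? C2-C7 breaks and C3-O6 breaks, and these two bonds share no atom. C2-C3 rises to a double bond, and O6-C7 rises to a double bond.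

What are the two products? One is a ketene with C7 as its central carbon and O6 as its oxygen, and its terminal carbon bears the methyl group and the dioxolane ring. The other is unsubstituted ketene, with C2 as its methylene end and C3 as its central carbon.

As its zero a barrier has the reactant at its lowest located minimum; nothing was optimised in a solvent model: the gas-phase geometries are kept, and the energy in such a model is computed on them as they are; the barriers told here are electronic energies, all at B3LYP-D3(BJ)/def2-SVP.

The barrier of this step is 49.5 kcal/mol in the gas phase, 43.1 kcal/mol in a conductor-like polarizable continuum model of acetonitrile, a shift of -6.4 kcal/mol with the change of medium.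

Taking the 55 counted steps of the class together, the median of the shifts is -4.7 kcal/mol, and -7.1 kcal/mol to -2.9 kcal/mol is the span of eight in ten; this step belongs to those counted and lies within that span.

For a further step that belongs to this class, the barrier in the conductor-like model of acetonitrile is estimated as the one in the gas phase less 4.7 kcal/mol; the margin on that is 2.4 kcal/mol, the span's greatest distance from the median; the margin is on the shift alone, not on how true the continuum model is; with 2.4 kcal/mol of margin on 4.7 kcal/mol, eight cases of ten share the sign of the shift, while its size runs from -7.1 kcal/mol to -2.9 kcal/mol.

Carried out on this step, the rule gives 49.5 kcal/mol less 4.7 kcal/mol, that is 44.8 kcal/mol; computed in the conductor-like model of acetonitrile, the barrier is 43.1 kcal/mol, so that 1.7 kcal/mol lies between the two, inside the margin; without the 4.7 kcal/mol of the rule the gap is 6.4 kcal/mol.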